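A: The drawn step is `c1(NC([C@H](CC(C)C)[N:1]2Cc3c(cccc3)C2)=O)sccn1.[CH3:3][Br:7]>>N(C(=O)[C@H](CC(C)C)[N+:1]1([CH3:3])Cc2ccccc2C1)c1sccn1.[Br-:7]`. N1 is the ring nitrogen of the substrate: it bears two methylene groups of a ring fused to a benzene ring, and a third carbon that carries an isobutyl group and an amide group. The amide nitrogen in turn bears a thiazole ring. C3 is a methyl carbon bonded to Br7.

B: And what changes between the two sides?

A: What happens here is an SN2 attack on an alkyl halide by a tertiary amine.

B: Name the bonds.

A: N1-C3 forms and C3-Br7 breaks. The reactants carry no formal charge, while the products carry a positive charge on N1 and a negative charge on Br7.

B: What would one expect from these structures alone?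

A: The forecaster reasoned that two neutral partners must build a large dipole unaided. It thought the amide hydrogen could reach the departing bromine and ease the negative charge. That contact should give only a moderate net gain, because a weaker form of it might exist in the reactants and any contact from that amide to N1 would be lost on attack.

B: And the geometry at the transition state?

A: It expected C3-Br7 to be stretched strongly, because charge separation should need substantial bromide departure. N1-C3 should be only moderately longer than the finished bond, because the substituents on N1 should discourage a very short forming bond.

B: What does the calculation give for these two bonds?

A: As a reference, it has C3-Br7 of length 1.94 Å at the path's start and N1-C3 measuring 1.51 Å at the path's end. The optimised structure has N1-C3 of length 1.92 Å and C3-Br7 at 2.52 Å in the transition structure. On the forming bond, the guess of 2.05 Å for N1-C3 is 0.13 Å longer than the calculated value. The forecast of 2.47 Å for C3-Br7 is 0.05 Å shorter than the calculated value.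

B: GFN2-xTB supplied charges and Wiberg bond orders. What values come out for the two bonds?

A: The structure carries an N1-C3 bond order of 0.42 at the saddle and a C3-Br7 bond order of 0.51.

B: Where does the charge go?

A: The substrate has given up charge at the transition state, and the bromomethane has taken up charge at the saddle point.

B: How high is the step?

A: Energies and geometries were computed with OrbMol v2, which is a neural network potential. The scale is gas-phase electronic energy, from the partners' complex, unless noted. The computation yields a barrier of 28.9 kcal/mol. The blind forecast of 19.0 kcal/mol for the barrier lies 9.9 kcal/mol under the calculated value. One starting conformer lies behind the barrier. The potential aims to copy ωB97M-V with def2-TZVPD.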